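`COc1ccccc1[C:6]1([C:5](=O)[N:2]=[N+:4]=[N-:3])CC1`

As drawn, C6 carries four groups: the carbonyl carbon C5, an aromatic ring and two methylene groups. The two methylene groups are also bonded to each other, so C6 and these two carbons make up a carbocycle. That carbocycle has three ring atoms, and the aromatic ring is a benzene ring with six. On the benzene ring, a methoxy group sits on the ring carbon next to the one that bears C6. C5 carries a doubly bonded oxygen atom and N2, which is the inner end of an azide chain running from N2 through N4 to N3. N4 bears a formal positive charge and N3 a formal negative charge. The whole reactant is `COc1ccccc1C1(C(=O)N=[N+]=[N-])CC1`, and with its reacting atoms labelled it reads `COc1ccccc1[C:6]1([C:5](=O)[N:2]=[N+:4]=[N-:3])CC1`. The reaction as a whole is `COc1ccccc1[C:6]1([C:5](=O)[N:2]=[N+:4]=[N-:3])CC1>>COc1ccccc1[C:6]1([N:2]=[C:5]=O)CC1.[N:4]#[N:3]`. In this one step, C6-N2 forms, C6-C5 breaks and N2-N4 breaks. C5-N2 rises to a double bond, and N4-N3 rises to a triple bond. The two products are the isocyanate `COc1ccccc1[C:6]1([N:2]=[C:5]=O)CC1` and dinitrogen, `[N:4]#[N:3]`. In the isocyanate, C6 still carries the aromatic ring and both methylene groups, and its new neighbour is N2. The three-membered carbocycle therefore stands intact in the product. The methoxy group stays on its ring carbon, next to the ring carbon that bears C6. C5 keeps its oxygen atom and now stands at the end of the chain from C6 through N2. N4 and N3 leave the molecule as the two atoms of dinitrogen.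

A card of this reaction's class is counted over 58 reactions that we have computed ourselves, each with a path that joins its two ends; each is, as drawn, a Curtius rearrangement; all of them start from an acyl azide in which a tertiary carbon shifts (Curtius); the card was counted without this reaction, of which the same holds. At ωB97M-V/def2-TZVP//B3LYP-D3(BJ)/def2-SVP in the gas phase, all energies are electronic; a barrier counts from the minimum at the reactant end of the path. On the card the middle eight tenths of the barriers run from 28.1 kcal/mol to 31.1 kcal/mol, around a median of 29.3 kcal/mol: that median is the estimate for this reaction. With each member left out in turn, the median of the others misses its barrier by 1.0 kcal/mol on the mean and comes within two kcal/mol for 95% of them. This reaction's calculated barrier is 31.3 kcal/mol. That lies over the upper end of the span of the card's middle eight tenths. The estimate is 2.0 kcal/mol too low; this miss is larger than the card's mean error, 1.0 kcal/mol. At the saddle point, for C6-N2 eight of ten of the card's reactions have 2.16 Å to 2.27 Å; their median, the estimate, is 2.23 Å, and the calculation gives 2.18 Å, 0.05 Å from it; for C6-C5 eight of ten of the card's reactions have 1.57 Å to 1.67 Å; their median, the estimate, is 1.63 Å, and the calculation gives 1.58 Å, 0.05 Å from it; for N2-N4 eight of ten of the card's reactions have 1.77 Å to 1.81 Å; their median, the estimate, is 1.79 Å, and the calculation gives 1.76 Å, 0.03 Å from it. Judged by how far the bond changes have come, the transition state is early.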